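The ring in which the bonds change at the transition state has six atoms, and the reaction as drawn shows where they lie: `CS[C:6](=[S:5])[O:7][C@H:4](CCCOC(C)=O)[CH3:9]>>CS[C:6]([SH:5])=[O:7].CC(=O)OCCC[CH:4]=[CH2:9]`. As drawn, from left to right, this step is a Chugaev elimination. Starting at the thione sulfur S5, the ring runs through C6, O7, C4 and C9 to H9, which closes it back onto S5. H9 is bonded to the methyl carbon C9 in the reactant. H9-C9 breaks and H9-S5 forms, and C4-O7 breaks in the same step. C9-C4 rises to a double bond, which gives the alkene `C=CCCCOC(C)=O`. O7-C6 rises to a double bond and C6-S5 drops to a single bond, which leaves `CSC(=O)S`. The ester group at the end of the chain and the methyl group on sulfur keep all their bonds.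

How high is the barrier to this reorganisation? Does its value stay put from one kind of energy to the next, and from one level of theory to the next? What energy separates the two ends of the path?

The setting, unless another is named: electronic energy, ωB97M-V/def2-TZVP//B3LYP-D3(BJ)/def2-SVP, the gas phase, with a barrier measured from the reactant at its lowest located minimum. For this saddle point the calculation finds a barrier of 41.5 kcal/mol at ωB97M-V/def2-TZVP//B3LYP-D3(BJ)/def2-SVP in the gas phase, in electronic energy, above the reactant at its lowest located minimum.

Now the kind of energy. Next comes a barrier of 37.3 kcal/mol at ωB97M-V/def2-TZVP//B3LYP-D3(BJ)/def2-SVP in the gas phase, in electronic energy with zero-point energy, above the reactant at its lowest located minimum. Then the same saddle point shows a barrier of 37.2 kcal/mol at ωB97M-V/def2-TZVP//B3LYP-D3(BJ)/def2-SVP in the gas phase, in enthalpy, above the reactant at its lowest located minimum. The free energy appears as a barrier of 37.5 kcal/mol at ωB97M-V/def2-TZVP//B3LYP-D3(BJ)/def2-SVP in the gas phase, in free energy (harmonic, 1 atm), above the reactant at its lowest located minimum. A different treatment of the low modes brings a barrier of 37.5 kcal/mol at ωB97M-V/def2-TZVP//B3LYP-D3(BJ)/def2-SVP in the gas phase, in free energy (low modes after Grimme, 1 atm), above the reactant at its lowest located minimum. A standard state is the reference to which a free energy is referred, and for dissolved species it is conventionally a fixed concentration. On the concentration reference, the harmonic treatment gives a barrier of 37.5 kcal/mol at ωB97M-V/def2-TZVP//B3LYP-D3(BJ)/def2-SVP in the gas phase, in free energy (harmonic, 1 M), above the reactant at its lowest located minimum. The low-mode treatment on that reference gives a barrier of 37.5 kcal/mol at ωB97M-V/def2-TZVP//B3LYP-D3(BJ)/def2-SVP in the gas phase, in free energy (low modes after Grimme, 1 M), above the reactant at its lowest located minimum.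

The same comparison can be made on the level used for the geometry. There, the barrier, counted from the reactant at its lowest located minimum, falls by 4.2 kcal/mol when electronic energy with zero-point energy takes the place of electronic energy at B3LYP-D3(BJ)/def2-SVP in the gas phase. For the enthalpy, the barrier, counted from the reactant at its lowest located minimum, falls by 4.3 kcal/mol when enthalpy takes the place of electronic energy at B3LYP-D3(BJ)/def2-SVP in the gas phase. For the free energy, the barrier, counted from the reactant at its lowest located minimum, falls by 4.0 kcal/mol when free energy (harmonic, 1 atm) takes the place of electronic energy at B3LYP-D3(BJ)/def2-SVP in the gas phase.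

What happens when the structures stay and the method for the energy changes? One set of structures, the saddle point and the minima on both sides as optimised at B3LYP-D3(BJ)/def2-SVP, gives a barrier in electronic energy above the reactant at its lowest located minimum in the gas phase of 35.0 kcal/mol at B3LYP-D3(BJ)/def2-SVP, 43.1 kcal/mol at M06-2X/def2-TZVP, 37.9 kcal/mol at PBE0-D3(BJ)/def2-SVP, 41.2 kcal/mol at ωB97X-D/def2-SVP and 41.5 kcal/mol at ωB97M-V/def2-TZVP. Taking the methods in turn, going from B3LYP-D3(BJ)/def2-SVP to PBE0-D3(BJ)/def2-SVP//B3LYP-D3(BJ)/def2-SVP, in electronic energy in the gas phase, raises the barrier, counted from the reactant at its lowest located minimum, by 2.9 kcal/mol. In the next comparison, going from B3LYP-D3(BJ)/def2-SVP to ωB97X-D/def2-SVP//B3LYP-D3(BJ)/def2-SVP, in electronic energy in the gas phase, raises the barrier, counted from the reactant at its lowest located minimum, by 6.2 kcal/mol. In the last, going from B3LYP-D3(BJ)/def2-SVP to M06-2X/def2-TZVP//B3LYP-D3(BJ)/def2-SVP, in electronic energy in the gas phase, raises the barrier, counted from the reactant at its lowest located minimum, by 8.1 kcal/mol.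

Where does the step lead? The path shows a 4.3 kcal/mol reaction energy at B3LYP-D3(BJ)/def2-SVP in the gas phase, in electronic energy, between the minima at the two ends of the path. It also shows a 3.7 kcal/mol reaction energy at ωB97M-V/def2-TZVP//B3LYP-D3(BJ)/def2-SVP in the gas phase, in electronic energy, between the minima at the two ends of the path.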